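`CCOC(=O)c1[nH]c2c(c1C)[C:7](=[O:1])C[C@@H](c1ccccc1)C2.[MnH:6]<-1<-2(<-[P:2](C(C)C)(CC[NH:4]1CC[P:3]2(C(C)C)C(C)C)C(C)C)(<-[C-]#[O+])<-[C-]#[O+]`

A: The ester, the phenyl group and the ring methyl stay untouched on both sides of this step, and P2, P3 and N4 stay on Mn6: `CCOC(=O)c1[nH]c2c(c1C)[C:7](=[O:1])C[C@@H](c1ccccc1)C2.[MnH:6]<-1<-2(<-[P:2](C(C)C)(CC[NH:4]1CC[P:3]2(C(C)C)C(C)C)C(C)C)(<-[C-]#[O+])<-[C-]#[O+]>>CCOC(=O)c1[nH]c2c(c1C)[C@@H:7]([O-:1])C[C@@H](c1ccccc1)C2.[Mn+:6]<-1<-2(<-[C-]#[O+])(<-[C-]#[O+])<-[P:3](C(C)C)(CC[NH:4]1CC[P:2]2(C(C)C)C(C)C)C(C)C`

B: What happens here is a hydride transfer from manganese to a carbonyl carbon, which gives an ion pair.

A: What sits on the metal?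

B: At the start Mn6 holds two carbon monoxide ligands and an amine pincer with two diisopropylphosphino arms, and H6 sits on Mn6 as well.

A: And the partner?

B: C7 carries O1 as a ketone in a six-membered ring, and that ring is fused to a five-membered nitrogen ring holding the ester and the methyl.

A: The two molecules lie together as one complex at the start. In the drawing C7-H6 forms, and Mn6-H6 breaks.

B: Energies and coordinates come from a neural network potential, OrbMol v2. The complex was computed as a singlet at all three points.

A: The forecaster saw the structures, the type of step, the method and a remark on the start, but no number. The forecaster judged H6 strongly activated by the electron-rich metal centre, with the carbon monoxide ligands tempering this somewhat. It reasoned that C7 was a poor acceptor, as the nitrogen of the electron-rich five-membered ring pushed density into the carbonyl, the ester offset this only partly, and the ring methyl beside C7 added mild crowding. It expected the main help from H4 on N4, which polarised the carbonyl at the transition state through a hydrogen bond to O1 and pinned the developing alkoxide to the cation after the step. It judged charge separation in the gas phase costly, but reasoned that attraction within the tight pair and this strong hydrogen bond recovered most of that cost, leaving a step uphill by a fair amount. It placed the barrier only a little above the energy after the step, as it took the ion pair for a shallow minimum. It reasoned that an uphill step implied a somewhat late saddle point, with C7-H6 already fairly short and Mn6-H6 stretched.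

B: What did the calculation find at the saddle point?

A: C7-H6 is 1.55 Å at the saddle point, and at the saddle point Mn6-H6 reads 1.73 Å. At the saddle point O1···H4 is 1.83 Å, and N4-H4 comes to 1.03 Å in the transition state. O1-C7 is 1.27 Å in the transition state, and at the saddle point the angle Mn6-H6-C7 comes to 146°. At the saddle point Mn6-N4 stands at 2.13 Å, and Mn6-P3 is 2.29 Å in the transition state. At the saddle point Mn6-P2 comes to 2.33 Å.

B: How did the forecast of those two lengths fare?

A: The forecast of 1.55 Å for C7-H6 at the saddle point met the computed value, and on Mn6-H6 at the transition state the forecaster offered 1.75 Å, which is 0.02 Å too long.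

B: And the lengths before and after the step?

A: No bond lengths are given for the start and the end, as too few were checked.

B: What does the drawing leave out after the step?

A: At the end H6 still bridges to Mn6, a contact that is not drawn. At the end H4 is still on N4 and holds O1, and the two ions lie together as a pair.

B: And the energies?

A: OrbMol v2 was fitted to ωB97M-V/def2-TZVPD; a small network taught at this level on like steps corrected the electronic energies. Zero-point energy is left out of the electronic energies, while a hydrogen moves in this step. The measure is gas-phase electronic energy, from the starting form. The calculation returns an activation barrier of 15.8 kcal/mol. The start is one located arrangement of the partners, in one conformer, which need not be the lowest. The second minimum sits 14.3 kcal/mol above the first, and the calculation gives 1.5 kcal/mol for the reverse step. In one direction, forward or back, the barrier lies near the method's error.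

B: How did the forecast of the energies fare?

A: On the barrier the forecaster offered 14.0 kcal/mol, which is 1.8 kcal/mol too low, and the guess for end minus start, 9.0 kcal/mol, came out 5.3 kcal/mol too low.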